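In the nitrile oxide `N#C[C:3]#[N+:8][O-:9]` the carbon C3 carries a cyano group and is joined through N8 to the negatively charged O9. In the alkene `CC(=O)/[CH:2]=[CH:4]/Cl` an acetyl group sits on C2 and a chlorine on C4. The bonds C3-C2 and O9-C4 form, and a five-membered ring results, `CC(=O)[C@H]1C(C#N)=NO[C@@H]1Cl`.

How high should the climb be? The forecaster reasoned that the cyano group would leave the dipole short of electrons. It thought the alkene, with its acetyl group, would be short of electrons as well, so that neither partner should be a good donor. A barrier above that of an addition to a simple alkene with electrons to give was therefore expected. For the reaction energy the forecaster argued that two pi bonds would be exchanged for two sigma bonds. It expected the lost conjugation on both sides to trim that release.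

A convention is needed now: energies are given in electronic energy at ωB97M-V/def2-TZVP//B3LYP-D3(BJ)/def2-SVP in the gas phase, unless something else is named, and a barrier is counted from the separated molecules. At the saddle point, whose reacting atoms form a ring of five, the calculation finds a barrier of 13.1 kcal/mol in electronic energy above the separated molecules at ωB97M-V/def2-TZVP//B3LYP-D3(BJ)/def2-SVP in the gas phase. On the height, the blind forecast of 14.0 kcal/mol for the barrier in electronic energy above the separated molecules at ωB97M-V/def2-TZVP//B3LYP-D3(BJ)/def2-SVP in the gas phase was 0.9 kcal/mol too high, which counts as a hit. The blind forecast of -41.0 kcal/mol for the reaction energy in electronic energy between the separate, relaxed molecules of the two sides at ωB97M-V/def2-TZVP//B3LYP-D3(BJ)/def2-SVP in the gas phase was 9.2 kcal/mol too high.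

What does the kind of energy do to this number? With vibrations included, going from electronic energy to electronic energy with zero-point energy at B3LYP-D3(BJ)/def2-SVP in the gas phase moves the barrier, counted from the separated molecules, by 0.1 kcal/mol, which counts as about the same. One kind further on, going from electronic energy to enthalpy at B3LYP-D3(BJ)/def2-SVP in the gas phase moves the barrier, counted from the separated molecules, by 0.4 kcal/mol, which counts as about the same.

The free energy of activation is the free energy of the saddle point minus that of the starting molecules, with the thermal and entropic terms of every vibration, rotation and translation counted in. For this step, going from electronic energy to free energy (harmonic, 1 atm) at B3LYP-D3(BJ)/def2-SVP in the gas phase raises the barrier, counted from the separated molecules, by 11.3 kcal/mol. With the low modes treated after Grimme, going from electronic energy to free energy (low modes after Grimme, 1 atm) at B3LYP-D3(BJ)/def2-SVP in the gas phase raises the barrier, counted from the separated molecules, by 11.9 kcal/mol. Changing the standard state as well leaves a barrier of 23.1 kcal/mol in free energy (low modes after Grimme, 1 M) above the separated molecules at ωB97M-V/def2-TZVP//B3LYP-D3(BJ)/def2-SVP in the gas phase.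

What do other levels make of the same geometries? Side by side, on the geometries optimised at B3LYP-D3(BJ)/def2-SVP, the saddle point's and those of the minima on both sides, the barrier in electronic energy above the separated molecules in the gas phase comes to 9.8 kcal/mol at B3LYP-D3(BJ)/def2-SVP, 15.5 kcal/mol at B3LYP/6-31G(d), 11.6 kcal/mol at B3LYP-D3(BJ)/def2-TZVP and 13.1 kcal/mol at ωB97M-V/def2-TZVP.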